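As drawn, `c1cncc(/[CH:9]=[CH:6]\[CH2:2][O:3][CH:1]=[CH2:5])c1` holds an allyl vinyl ether. C9 carries the pyridyl ring and is double-bonded to C6. C6 is joined to the methylene carbon C2, and C2 to the oxygen O3. On the other side of O3 stands the vinyl group, C1 double-bonded to the terminal methylene C5.

Which bonds must change to reach `c1cncc([C@H:9]([CH2:5][CH:1]=[O:3])[CH:6]=[CH2:2])c1`? C5-C9 forms and O3-C2 breaks. C1-O3 rises to a double bond, giving the aldehyde, and C2-C6 rises to a double bond, giving the terminal vinyl group. C5-C1 drops to a single bond, and C6-C9 drops to a single bond. C9 ends as a stereocentre that bears the pyridyl ring, the vinyl group and the chain to the aldehyde.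

What shape does the saddle point take? The reacting atoms form a ring of six atoms there, a chair. The saddle point and the minima on both sides were optimised at B3LYP-D3(BJ)/def2-SVP; each of the other levels is a single point on those geometries.

How high is the barrier, and how does the number differ from one of these levels to another? A convention comes ahead of any energy: barriers are counted from the reactant at its lowest located minimum; unless something else is named they are given in electronic energy, in the gas phase, at B3LYP-D3(BJ)/def2-SVP.

The shifts are told one by one, beginning with the same functional name and another basis set. Set against B3LYP-D3(BJ)/def2-SVP, B3LYP-D3(BJ)/def2-TZVP//B3LYP-D3(BJ)/def2-SVP lowers the barrier, counted from the reactant at its lowest located minimum, by 1.7 kcal/mol, both in electronic energy in the gas phase.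

What does the next functional name with the triple-zeta basis do? Set against B3LYP-D3(BJ)/def2-SVP, PBE0-D3(BJ)/def2-TZVP//B3LYP-D3(BJ)/def2-SVP raises the barrier, counted from the reactant at its lowest located minimum, by 1.5 kcal/mol, both in electronic energy in the gas phase.

And the third level with that basis? Set against B3LYP-D3(BJ)/def2-SVP, ωB97M-V/def2-TZVP//B3LYP-D3(BJ)/def2-SVP raises the barrier, counted from the reactant at its lowest located minimum, by 5.5 kcal/mol, both in electronic energy in the gas phase.

Two levels remain, which share one functional name and differ in basis set. Set against B3LYP-D3(BJ)/def2-SVP, M06-2X/6-31G(d)//B3LYP-D3(BJ)/def2-SVP raises the barrier, counted from the reactant at its lowest located minimum, by 6.6 kcal/mol, both in electronic energy in the gas phase. Set against B3LYP-D3(BJ)/def2-SVP, M06-2X/6-311+G(d,p)//B3LYP-D3(BJ)/def2-SVP raises the barrier, counted from the reactant at its lowest located minimum, by 5.7 kcal/mol, both in electronic energy in the gas phase.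

Which barriers stand behind these shifts? At the geometry's own level the calculation gives a barrier of 30.7 kcal/mol in electronic energy above the reactant at its lowest located minimum at B3LYP-D3(BJ)/def2-SVP in the gas phase. Next comes a barrier of 28.9 kcal/mol in electronic energy above the reactant at its lowest located minimum at B3LYP-D3(BJ)/def2-TZVP//B3LYP-D3(BJ)/def2-SVP in the gas phase. The single points then yield a barrier of 32.2 kcal/mol in electronic energy above the reactant at its lowest located minimum at PBE0-D3(BJ)/def2-TZVP//B3LYP-D3(BJ)/def2-SVP in the gas phase. After that stands a barrier of 36.1 kcal/mol in electronic energy above the reactant at its lowest located minimum at ωB97M-V/def2-TZVP//B3LYP-D3(BJ)/def2-SVP in the gas phase. The remaining pair opens with a barrier of 37.2 kcal/mol in electronic energy above the reactant at its lowest located minimum at M06-2X/6-31G(d)//B3LYP-D3(BJ)/def2-SVP in the gas phase. It closes with a barrier of 36.4 kcal/mol in electronic energy above the reactant at its lowest located minimum at M06-2X/6-311+G(d,p)//B3LYP-D3(BJ)/def2-SVP in the gas phase.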